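`CC(=O)OC[CH2:3][C:8](=O)[N:9]=[N+:6]=[N-:1]`

Both reactions share one core: a carbonyl carbon, C8, bonded to a methylene carbon, C3, and to the azide chain N9, N6, N1. In the same step C3-C8 breaks, C3-N9 forms and N9-N6 breaks. C8-N9 rises to a double bond, N6-N1 rises to a triple bond, and N6 and N1 leave as a molecule of nitrogen. C8 keeps its oxygen and ends bonded to that oxygen and N9 alone, while N9 exchanges its partner N6 for C3. The acetoxymethyl member runs as `CC(=O)OC[CH2:3][C:8](=O)[N:9]=[N+:6]=[N-:1]>>CC(=O)OC[CH2:3][N:9]=[C:8]=O.[N:6]#[N:1]`, the isobutyl member as `CC(C)C[CH2:3][C:8](=O)[N:9]=[N+:6]=[N-:1]>>CC(C)C[CH2:3][N:9]=[C:8]=O.[N:6]#[N:1]`.

The one change is the group on C3, acetoxymethyl in one member and isobutyl in the other. It sits directly on an atom that loses one bond and gains another: C3 is the carbon that moves from C8 to N9. In both groups the atom bound to C3 is a methylene carbon. The next atom out is an ester oxygen in one and a branching carbon in the other. How high is the barrier in each member? How far have the two bonds at the varied carbon come at the transition state, and how does N9-N6 stand against them? What charge does C3 carry? Where does each step end?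

The level is ωB97M-V/def2-TZVP//B3LYP-D3(BJ)/def2-SVP in the gas phase and the energies are given in electronic energy, unless something else is named; a barrier is counted from the reactant at its lowest located minimum. On the barrier, going from the acetoxymethyl member to the isobutyl member lowers the barrier in electronic energy above the reactant at its lowest located minimum at ωB97M-V/def2-TZVP//B3LYP-D3(BJ)/def2-SVP in the gas phase by 1.2 kcal/mol, from 28.1 kcal/mol to 26.9 kcal/mol.

Now the transition states. By bond order is meant the Wiberg bond order in the IAO basis, by charge the IAO charge, at B3LYP-D3(BJ)/def2-SVP. The transition state is early in both members, and the two members are about the same in the mean share of their change in bond order that the three forming and breaking bonds have made, the charge on C8, the charge on N9, the charge on N6 and the synchronicity, all at the transition state.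

C3-C8 and C3-N9 are the bonds that the change touches directly. At the transition state of the acetoxymethyl member, C3-C8 and C3-N9 are about equally far along. The question then turns to N9-N6, the bond that frees the nitrogen molecule. At the transition state of the acetoxymethyl member, N9-N6 is further along than C3-N9, and at the transition state of the acetoxymethyl member, N9-N6 is further along than C3-C8. Turning to the isobutyl member, N9-N6 is further along than C3-N9 at the transition state of the isobutyl member, and at the transition state of the isobutyl member, C3-C8 is less advanced than N9-N6.

At the varied carbon itself, the calculation places a charge of -0.26 e on C3 at the transition state of the acetoxymethyl member and a charge of -0.24 e on C3 at the transition state of the isobutyl member.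

Both steps end in an isocyanate, `CC(=O)OCCN=C=O` and `CC(C)CCN=C=O`, with a molecule of nitrogen beside it. For the first of these, the calculation arrives at a reaction energy for the acetoxymethyl member of -53.3 kcal/mol in electronic energy between the separate, relaxed molecules of the two sides at ωB97M-V/def2-TZVP//B3LYP-D3(BJ)/def2-SVP in the gas phase. The second comes to a reaction energy for the isobutyl member of -52.3 kcal/mol in electronic energy between the separate, relaxed molecules of the two sides at ωB97M-V/def2-TZVP//B3LYP-D3(BJ)/def2-SVP in the gas phase.

The barriers return in a last comparison: the barrier in electronic energy above the reactant at its lowest located minimum at B3LYP-D3(BJ)/def2-SVP in the gas phase for the acetoxymethyl member, 36.1 kcal/mol, and that for the isobutyl member, 35.3 kcal/mol, are about the same.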